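Question: how does `[H]/N=C(/CC(=O)CN)C(=C)C` fall apart into `C=C=N` and `C=C(C)C(=O)CN`, what does the transition state look like, and how high does it lie?

The forecaster pictured a single motion around four carbon atoms. It reasoned that the alkenyl carbon would move from the imine carbon to the carbonyl carbon while the methylene carbon lets the carbonyl carbon go. With no hydrogen transfer to help, the forecaster expected an orbitally awkward four-centre arrangement. It reasoned that such an arrangement could not be stabilised as a roomier pericyclic one would be. The forecaster thought that the pi system of the migrating vinylic carbon might lend some delocalisation, and that the carbonyl carbon would offer a site for the incoming group. It expected these two features to ease the cost somewhat compared with a purely alkyl shift. Even so, the forecaster argued that a step breaking two strong carbon-carbon bonds through so tight a ring should sit very high in energy. For the geometry, it expected the forming bond and the breaking bond at the carbonyl carbon to be stretched to the lengths of bonds caught midway between made and unmade. The forecaster reasoned that bond making and bond breaking would be balanced, so that the transition state should lie centrally on the path.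

Now the structures with their labels: `[H]/N=[C:1](\[C:9](=C)C)[CH2:7][C:6](=O)CN>>N=[C:1]=[CH2:7].C=[C:9](C)[C:6](=O)CN`. In the reactant, C1 is the imine carbon; it carries the isopropenyl carbon C9 and the methylene carbon C7. C7 is joined in turn to the carbonyl carbon C6, which bears the aminomethyl group. To reach the products, C6-C9 forms, C7-C6 breaks and C1-C9 breaks. C1 and C7 stay joined and leave as one fragment with the nitrogen, while C9 and C6 end up joined in the other fragment. The reacting atoms C1, C7, C6 and C9 make up a ring of four atoms at the transition state.

The geometry comes next, bond by bond. The new bond is taken up at the saddle point, where the optimised structure has C6-C9 at 1.71 Å at the transition state; the product end shows C6-C9 at 1.50 Å at the product end of the path. On this distance, the blind forecast of 2.15 Å for C6-C9 at the transition state was 0.44 Å too long. The bond from the methylene carbon to the carbonyl carbon starts with C7-C6 at 1.52 Å at the reactant end of the path, and the saddle point has C7-C6 at 1.62 Å at the transition state. The forecast of 2.05 Å for C7-C6 was 0.43 Å too long. The third bond of the ring begins with C1-C9 at 1.50 Å at the reactant end of the path and is found with C1-C9 at 2.03 Å at the transition state. In the calculation, C1-C9 at the transition state, 2.03 Å, is longer than C7-C6, 1.62 Å.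

How far has each bond come? For this question, the bond orders are of Wiberg's kind, in the IAO basis and the charges are IAO charges, at B3LYP-D3(BJ)/def2-SVP. By that count, C6-C9 stands at 69% of its change in bond order at the transition state, and C1-C9 stands at 65% of its change in bond order. For the remaining bond, C7-C6 stands at 17% of its change in bond order. The bond that stays, between the imine carbon and the methylene carbon, shows a C7-C1 bond order of 1.09. As for the sequence, along the path C6-C9 changes before C7-C6, and along the path C1-C9 changes before C7-C6. Along the path the bonds change in one stage, and the computed structure carries a synchronicity of 0.67 at the transition state. Over the whole ring, on average the three forming and breaking bonds stand at 50% of their change in bond order at the transition state. Concerning the place of the saddle point on the path, the blind forecast that the transition state would be central holds: the transition state is central.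

The charges on the four ring atoms can be followed from one end to the saddle point. The reactant has C1 with a charge of 0.18 e at the reactant end of the path, and the saddle point has C1 with a charge of 0.32 e at the transition state. The carbonyl carbon goes from C6 with a charge of 0.36 e at the reactant end of the path to C6 with a charge of 0.29 e at the transition state.

What remains is the energy. A word on conventions: what follows is electronic energy at ωB97M-V/def2-TZVP on geometries from B3LYP-D3(BJ)/def2-SVP in the gas phase wherever nothing else is named, with each barrier counted from the minimum at the reactant end of the path. Between the two ends, the calculation finds a 21.9 kcal/mol reaction energy in electronic energy between the minima at the two ends of the path at ωB97M-V/def2-TZVP//B3LYP-D3(BJ)/def2-SVP in the gas phase. For the height of the saddle point, keeping the structures of the saddle point and of the minima on both sides as B3LYP-D3(BJ)/def2-SVP gave them, the barrier in electronic energy above the minimum at the reactant end of the path in the gas phase is 79.8 kcal/mol at B3LYP-D3(BJ)/def2-SVP, 82.4 kcal/mol at M06-2X/def2-TZVP and 83.9 kcal/mol at ωB97M-V/def2-TZVP. Against that last value, the blind forecast of 62.0 kcal/mol for the barrier in electronic energy above the minimum at the reactant end of the path at ωB97M-V/def2-TZVP//B3LYP-D3(BJ)/def2-SVP in the gas phase was 21.9 kcal/mol too low.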